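`C=[C:9]1[O:1][CH2:3][C:6]1(C)C`

Two methyl groups sit on C6, and a methylene end stands double-bonded to the neighbouring C9, in the step `C=[C:9]1[O:1][CH2:3][C:6]1(C)C>>C=[C:9]=[C:6](C)C.[O:1]=[CH2:3]`. The class of this step gathers steps that start from one molecule, drawn from two public data sets and recomputed alike, in each of which, as here, a carbon-carbon bond breaks, a carbon-oxygen bond breaks, a carbon-carbon single bond becomes a double bond and a carbon-oxygen single bond becomes a double bond. Of a structure only the changing bonds, and which of them have an atom in common, decide on membership; 9 non-hydrogen atoms is the largest member's size.

What is the starting molecule? It is an oxetane, `C=[C:9]1[O:1][CH2:3][C:6]1(C)C`, a neutral four-membered ring that runs from C9 to O1, on to C3, on to C6 and back to C9. The ring oxygen O1 has C9 and C3 as its neighbours. C3 carries two hydrogens, and C6 and C9 carry none.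

Which bonds change? Two ring bonds break: C6-C3 and C9-O1. C6-C9 rises to a double bond, and C3-O1 rises to a double bond. At the saddle point the reacting atoms C9, O1, C3 and C6 form a ring of four atoms.

What is new in the products? One molecule has become two. C9 now bears two double bonds, as the central carbon of the allene `C=C=C(C)C`. C3 now bears a double bond to O1, and these two atoms make up formaldehyde `C=O`.

Gas phase, electronic energies, barriers from the minimum at the reactant end of the path; the geometries come from B3LYP-D3(BJ)/def2-SVP.

Between B3LYP-D3(BJ)/def2-SVP and ωB97M-V/def2-TZVP this step's barrier moves by +1.6 kcal/mol: from 78.8 kcal/mol to 80.4 kcal/mol. In its class, 99 steps computed alike, the same change comes to +3.8 kcal/mol in the median and to between +1.7 kcal/mol and +5.4 kcal/mol in eight of ten: this step lies under the lower end of that span. Take the barrier at B3LYP-D3(BJ)/def2-SVP of a next step computed alike and add the median of its class; the barrier at ωB97M-V/def2-TZVP should lie within 2.1 kcal/mol of that: in the class itself that held for eight of ten or more of the steps. Taken as it is, this step's barrier at B3LYP-D3(BJ)/def2-SVP misses the one at ωB97M-V/def2-TZVP by 1.6 kcal/mol; with the median added it reads 82.6 kcal/mol and misses by 2.2 kcal/mol: outside the allowance; for this one step adding the median widens the miss. This step belongs to the 99 steps counted.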